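Question: for the rearrangement `C[N:7](C)[O:3][CH2:8]O>>C[N+:7](C)([O-:3])[CH2:8]O`, how high is the barrier, and how does the number depend on the level at which it is evaluated?

Answer. Start from the reactant `C[N:7](C)[O:3][CH2:8]O` as drawn. N7 carries two methyl groups and is bonded to O3. O3 is bonded in turn to the methylene carbon C8, and C8 bears a hydroxyl group. In the product `C[N+:7](C)([O-:3])[CH2:8]O` the same methylene carbon sits on nitrogen. N7 now has four substituents and a formal positive charge: the two methyl groups, O3 and C8. O3 keeps only its link to N7 and has a formal negative charge. Reading the two drawings side by side, C8-O3 breaks and C8-N7 forms, while the bond between N7 and O3 is drawn single on both sides. The hydroxymethyl group therefore passes from oxygen to the neighbouring nitrogen, and a neutral molecule turns into one with separated formal charges.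

Three things are open. How high is the saddle point of this shift? What does the dispersion term do to the barrier? What does each of the other levels do to it, when applied as single points?

An energy needs its convention: the level is B3LYP-D3(BJ)/def2-SVP in the gas phase and the energies are given in electronic energy, unless something else is named; a barrier is counted from the minimum at the reactant end of the path.

The shifts come before the absolute values. On the dispersion term, at B3LYP-D3(BJ)/def2-SVP, in electronic energy, the D3(BJ) dispersion term moves the barrier, counted from the minimum at the reactant end of the path, by 0.9 kcal/mol, which counts as about the same. Turning to another functional and basis set, set against B3LYP-D3(BJ)/def2-SVP, M06-2X/def2-TZVP//B3LYP-D3(BJ)/def2-SVP raises the barrier, counted from the minimum at the reactant end of the path, by 1.3 kcal/mol, both in electronic energy in the gas phase. For the remaining level, set against B3LYP-D3(BJ)/def2-SVP, ωB97M-V/def2-TZVP//B3LYP-D3(BJ)/def2-SVP moves the barrier, counted from the minimum at the reactant end of the path, by 0.8 kcal/mol, which counts as about the same, both in electronic energy in the gas phase.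

Now the barriers themselves: keeping the structures of the saddle point and of the minima on both sides as B3LYP-D3(BJ)/def2-SVP gave them, the barrier in electronic energy above the minimum at the reactant end of the path in the gas phase is 69.8 kcal/mol at B3LYP-D3(BJ)/def2-SVP, 70.7 kcal/mol at B3LYP/def2-SVP, 71.0 kcal/mol at M06-2X/def2-TZVP and 68.9 kcal/mol at ωB97M-V/def2-TZVP.

What about the energy of the charge-separated product against the reactant? The geometry's own level yields a reaction energy in electronic energy between the minima at the two ends of the path at B3LYP-D3(BJ)/def2-SVP in the gas phase that comes to 21.1 kcal/mol. Leaving the dispersion term out, one finds a reaction energy in electronic energy between the minima at the two ends of the path at B3LYP/def2-SVP//B3LYP-D3(BJ)/def2-SVP in the gas phase that comes to 22.7 kcal/mol. The next single point returns a reaction energy in electronic energy between the minima at the two ends of the path at M06-2X/def2-TZVP//B3LYP-D3(BJ)/def2-SVP in the gas phase that comes to 16.0 kcal/mol. The list closes with a reaction energy in electronic energy between the minima at the two ends of the path at ωB97M-V/def2-TZVP//B3LYP-D3(BJ)/def2-SVP in the gas phase that comes to 16.7 kcal/mol.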